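Groups at the reacting atoms, as drawn in `COC(=O)[C@]1(SC)C[C@@:7]2(C)[N:8]=[N:3][C@@H:1]1[N:6]=[N:9]2>>COC(=O)[C@]1(SC)C[C:7](C)=[N:8][N:3]=[CH:1]1.[N:6]#[N:9]`: C7 carries a methyl group and a methylene, and C1 carries one hydrogen and a ring carbon that holds two substituents. Those two substituents are a methyl ester, attached through its carbonyl carbon, and a methylthio group, attached through sulfur. That substituted carbon is a direct neighbour of C1 and stands two bonds from C7, across the methylene.

The step drawn here, read from left to right, is a retro-Diels-Alder loss of dinitrogen from the bicyclic adduct of an azine and an alkene.

The reactant is one bicyclic molecule: two bridgehead carbons joined by three bridges of two atoms each. C7 and C1 are those bridgeheads. One bridge is the methylene with the substituted carbon. The second is N8 and N3, double-bonded to each other, with N8 on C7 and N3 on C1. The third is N9 and N6, also double-bonded to each other, with N9 on C7 and N6 on C1.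

The product side has two molecules. One is dinitrogen, built from N6 and N9, and the double bond N6-N9 of the reactant is its triple bond. The other is a single six-membered ring with two adjacent nitrogens. C7-N9 breaks and N6-C1 breaks. These are the two bonds lost, and no pair of atoms gets a bond it lacked in the reactant. C7-N8 rises to a double bond, and C1-N3 rises to a double bond. N3-N8 drops to a single bond. Each of C7 and C1 has two nitrogen neighbours in the reactant and one in the ring product. No atom carries a formal charge on either side.

One set of geometries, optimised at B3LYP-D3(BJ)/def2-SVP, serves both levels; by reaction energy is meant the difference between the separate, relaxed molecules of the two sides; the energies are electronic, in the gas phase.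

The reaction energy of this step is -40.9 kcal/mol at B3LYP/def2-SVP, -35.3 kcal/mol at B3LYP-D3(BJ)/def2-SVP; the shift is +5.6 kcal/mol.

In this class, with 538 steps counted, the same change of level shifts the reaction energy by +5.4 kcal/mol in the median, by +4.8 kcal/mol to +5.9 kcal/mol in eight of ten; among those counted, this step lies inside that span.

With a further step of this class in hand, its reaction energy at B3LYP/def2-SVP plus 5.4 kcal/mol stands for the one at B3LYP-D3(BJ)/def2-SVP, give or take 0.6 kcal/mol (how far that span reaches from its median); such a margin covers the move from one level to the other and says nothing of the error left at the second.

For this step the rule yields -40.9 kcal/mol plus 5.4 kcal/mol, that is -35.5 kcal/mol, against -35.3 kcal/mol at B3LYP-D3(BJ)/def2-SVP; the difference, 0.2 kcal/mol, is inside the margin.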